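What can be read off before anything is computed? The reaction as drawn is `CO[C:6]([CH:2]=[CH2:7])=[CH2:9].C/[N:3]=[CH:4]/C1CC1>>CO[C:6]1=[CH:2][CH2:7][C@@H:4](C2CC2)[N:3](C)[CH2:9]1`. The diene `CO[C:6]([CH:2]=[CH2:7])=[CH2:9]` meets the imine `C/[N:3]=[CH:4]/C1CC1`. The imine carbon C4 carries the cyclopropyl group and the imine nitrogen N3 carries a methyl group, and both are reacting atoms. Two bonds form, C7-C4 and C9-N3, and a ring of six atoms closes in the product `CO[C:6]1=[CH:2][CH2:7][C@@H:4](C2CC2)[N:3](C)[CH2:9]1`. C2-C6 rises to a double bond, while C7-C2, C6-C9 and C4-N3 each drop to a single bond.

The second member has fluorine where the first has the methoxy group, and its diene is `[CH2:7]=[CH:2][C:6](=[CH2:9])F`. The imine is the same in both. The group that varies stands on C6. No new bond forms at C6, but its neighbour C9 is a reacting atom.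

What can a drawing say about the effect of that swap? It settles no energy, and any claim has to be treated as a forecast. The forecaster reasoned that the methoxy group would act as a strong pi donor and make the whole diene more nucleophilic toward the imine carbon. It thought that fluorine would be only a weak pi donor and a strong sigma acceptor. The forecaster judged that a group on C6 could not use its donor power to the full in this arrangement. The forecaster expected the methoxy member to have the lower barrier, and it guessed a definite gap between the two.

What follows is electronic energy at ωB97M-V/def2-TZVP on geometries from B3LYP-D3(BJ)/def2-SVP in the gas phase, with each barrier counted from the separated molecules, wherever nothing else is named. Each member's transition state is the endo one; the exo paths are not compared here. On the direction of the effect: the blind forecast that the methoxy member would have the lower barrier does not hold: the barrier in electronic energy above the separated molecules at ωB97M-V/def2-TZVP//B3LYP-D3(BJ)/def2-SVP in the gas phase for the fluoro member, 31.2 kcal/mol, is lower than that for the methoxy member, 33.6 kcal/mol. And its size? The barrier in electronic energy above the separated molecules at ωB97M-V/def2-TZVP//B3LYP-D3(BJ)/def2-SVP in the gas phase of the fluoro member lies 2.4 kcal/mol below that of the methoxy member. The blind forecast of 2.0 kcal/mol for the gap by which the methoxy member would lie below the other, both barriers taken in electronic energy above the separated molecules at ωB97M-V/def2-TZVP//B3LYP-D3(BJ)/def2-SVP in the gas phase, came out 4.4 kcal/mol too large.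

Two barriers say nothing yet about the structures at the top of the path. What has to be known there is how far each new bond has come. The bond orders are of Wiberg's kind, in the IAO basis, at B3LYP-D3(BJ)/def2-SVP. C9 is the reacting atom next to the changed group. The question therefore goes to C9-N3, set beside C7-C4. At the transition state of the methoxy member, C9-N3 and C7-C4 are about equally far along. Across the pair, the two members are about the same in the mean share of their change in bond order that the two forming bonds have made, the share of its change in bond order that C7-C4 has made and the share of its change in bond order that C9-N3 has made, all at the transition state.

What of the balance between the two new bonds? The synchronicity at the transition state of the methoxy member, 1.00, is larger than that at the transition state of the fluoro member, 0.93. Where on the path does the saddle point stand? The transition state is central in both members. And where does the step end? The reaction energy in electronic energy between the separate, relaxed molecules of the two sides at ωB97M-V/def2-TZVP//B3LYP-D3(BJ)/def2-SVP in the gas phase for the methoxy member, -31.7 kcal/mol, and that for the fluoro member, -32.1 kcal/mol, are about the same.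

A sceptic still asks how far the barrier gap hangs on the energy method. The barrier in electronic energy above the separated molecules at B3LYP-D3(BJ)/def2-SVP in the gas phase for the fluoro member, 24.8 kcal/mol, is lower than that for the methoxy member, 26.9 kcal/mol.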